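`CCC(=O)c1cccc[c:6]1[O:4]/[C:9](C)=[N:5]/C>>CCC(=O)c1cccc[c:6]1[N:5](C)[C:9](C)=[O:4]`

`C/[N:5]=[C:9](\C)[O:4][c:6]1ccccc1C(=O)C(F)(F)F>>C[N:5]([C:9](C)=[O:4])[c:6]1ccccc1C(=O)C(F)(F)F`

Each of the two reactions drawn here, read from left to right, is a Chapman rearrangement.

One group separates the two reactants: the acyl group on the benzene ring, propanoyl in the propanoyl member and trifluoroacetyl in the trifluoroacetyl member. The ketone carbon of that group bears an ethyl group in the propanoyl member and a trifluoromethyl group in the trifluoroacetyl member. Each reactant is an aryl imidate. The ring carbon C6 carries the oxygen O4, O4 is joined to C9, and C9 carries a methyl group and a double bond to N5, which bears a methyl group of its own. The acyl group is attached to the ring carbon next to C6: it sits beside a reacting atom and on none of the labelled atoms itself. In both members, C6-N5 forms and C6-O4 breaks. O4-C9 rises to a double bond and C9-N5 drops to a single bond. The products are tertiary amides, in which N5 bears the benzene ring, its methyl group and the acetyl group made up of C9 and O4. The product of the propanoyl member retains the propanoyl group, and that of the trifluoroacetyl member the trifluoroacetyl group, on the same ring carbon.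

Gaps of 1.0 kcal/mol or less are left uncalled; both kinds of energy rest on the geometries computed at B3LYP-D3(BJ)/def2-SVP, and the harmonic frequencies are computed there too; every barrier below is computed at B3LYP-D3(BJ)/def2-SVP in the gas phase; either member's barrier starts from the reactant at its lowest located minimum; to get the zero-point-corrected energy, the harmonic vibrations' zero-point energy is added to the electronic energy. For the propanoyl member the barrier in electronic energy is 33.7 kcal/mol, for the trifluoroacetyl member it is 30.2 kcal/mol; between the two lies a gap of 3.5 kcal/mol, the trifluoroacetyl member being the lower. The barriers in the zero-point-corrected energy are 33.0 kcal/mol for the propanoyl member and 29.1 kcal/mol for the trifluoroacetyl member: the trifluoroacetyl member has the lower barrier, by 3.9 kcal/mol. The barriers move by -0.7 kcal/mol for the propanoyl member and by -1.1 kcal/mol for the trifluoroacetyl member between electronic energy and the zero-point-corrected energy: the gap (the trifluoroacetyl member's barrier less the propanoyl member's) goes from -3.5 kcal/mol to -3.9 kcal/mol and so moves by 0.4 kcal/mol. Over 178 counted pairs, made of 132 reactions of this class, a barrier's move has a median size of 1.6 kcal/mol, a gap's move one of 0.2 kcal/mol, and eight of ten gaps move by no more than 0.3 kcal/mol; counted over the 99 pairs whose gap is called in electronic energy: the same order in the zero-point-corrected energy in 86, the other order in none, too close to call in 13; the count takes in this pair too. Turning to a further pair of the class, the gap in electronic energy carries over to the zero-point-corrected energy as it is, within 0.3 kcal/mol in eight cases of ten; a barrier by itself moves by 1.6 kcal/mol in the median, at least twice as far as a gap (0.2 kcal/mol); these numbers leave aside how near the harmonic treatment comes to the truth. With 0.4 kcal/mol, the move of this pair's gap lies beyond the allowance of 0.3 kcal/mol; the trifluoroacetyl member has the lower barrier in electronic energy and in the zero-point-corrected energy alike: the order holds.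

How often such an estimate holds was counted on some computed cases of the class; for further cases it may hold less often.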